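A: Take `C[B:2](C)[C@H:1]1[CH:7]=[CH:3][CH:4]=[C:6]1c1ccncc1>>C[B:2](C)[C@@:6]1(c2ccncc2)[CH:1]=[CH:7][CH:3]=[CH:4]1`. B2-C1 has to break and B2-C6 has to form, so the boron atom with its two methyl groups leaves C1 and ends up on C6, the ring carbon that carries the pyridine ring.

B: C1 and C6 are neighbours in the five-membered ring. What happens to the ring bonds?

A: C1-C7 rises to a double bond and C4-C3 rises to a double bond. C3-C7 drops to a single bond and C6-C4 drops to a single bond.

B: Name the step.

A: As drawn, from left to right, this step is a [1,5]-sigmatropic shift of a boryl group around a cyclopentadiene ring.

B: Then here are the open questions. How high is the saddle point above the reactant? Does that height change from one kind of energy to the next? And from where is it counted?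

A: We need a convention for that. Energies are given in electronic energy at ωB97M-V/def2-TZVP//B3LYP-D3(BJ)/def2-SVP in the gas phase, unless something else is named, and a barrier is counted from the reactant at its lowest located minimum. The step faces a barrier of 7.4 kcal/mol in electronic energy above the reactant at its lowest located minimum at ωB97M-V/def2-TZVP//B3LYP-D3(BJ)/def2-SVP in the gas phase.

B: That is the bare electronic energy. What comes next?

A: Zero-point energy is the vibrational energy that a molecule keeps even at absolute zero. With that term the step has a barrier of 7.2 kcal/mol in electronic energy with zero-point energy above the reactant at its lowest located minimum at ωB97M-V/def2-TZVP//B3LYP-D3(BJ)/def2-SVP in the gas phase.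

B: And enthalpy?

A: The step then has a barrier of 6.7 kcal/mol in enthalpy above the reactant at its lowest located minimum at ωB97M-V/def2-TZVP//B3LYP-D3(BJ)/def2-SVP in the gas phase.

B: Free energy?

A: The calculation gives a barrier of 8.5 kcal/mol in free energy (harmonic, 1 atm) above the reactant at its lowest located minimum at ωB97M-V/def2-TZVP//B3LYP-D3(BJ)/def2-SVP in the gas phase.

B: What about the low modes?

A: Their treatment after Grimme leaves the step with a barrier of 8.0 kcal/mol in free energy (low modes after Grimme, 1 atm) above the reactant at its lowest located minimum at ωB97M-V/def2-TZVP//B3LYP-D3(BJ)/def2-SVP in the gas phase.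

B: And the standard state?

A: The harmonic treatment carries a barrier of 8.5 kcal/mol in free energy (harmonic, 1 M) above the reactant at its lowest located minimum at ωB97M-V/def2-TZVP//B3LYP-D3(BJ)/def2-SVP in the gas phase. The treatment after Grimme carries a barrier of 8.0 kcal/mol in free energy (low modes after Grimme, 1 M) above the reactant at its lowest located minimum at ωB97M-V/def2-TZVP//B3LYP-D3(BJ)/def2-SVP in the gas phase.

B: Back to the starting point. All of these count from the reactant at its lowest located minimum. The path has a minimum of its own at the reactant end. What does that starting point give?

A: The step has a barrier of 7.4 kcal/mol in electronic energy above the minimum at the reactant end of the path at ωB97M-V/def2-TZVP//B3LYP-D3(BJ)/def2-SVP in the gas phase.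

B: Where does the step lead?

A: The path ends with a 5.6 kcal/mol reaction energy in electronic energy between the minima at the two ends of the path at ωB97M-V/def2-TZVP//B3LYP-D3(BJ)/def2-SVP in the gas phase.

B: And at the level of the geometries?

A: The step shows a 7.8 kcal/mol reaction energy in electronic energy between the minima at the two ends of the path at B3LYP-D3(BJ)/def2-SVP in the gas phase.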